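Structures first. The dioxolanyl member is `[CH2:1]=[C:5](OC)[O:8][CH2:4]/[CH:3]=[CH:6]/C1OCCO1`, and the ethoxycarbonyl member is `[CH2:1]=[C:5](OC)[O:8][CH2:4]/[CH:3]=[CH:6]/C(=O)OCC`. Both share one frame. C5 carries a methoxy group and O8, and it has a double bond to the methylene carbon C1. O8 is bonded to C4, and C4 to C3. C3 and C6 share a double bond. C6 carries the one group that differs.

Now the bonds. C1-C6 forms and O8-C4 breaks. C5-O8 rises to a double bond and C1-C5 drops to a single bond. C4-C3 rises to a double bond and C3-C6 drops to a single bond. The varied group therefore stands on an atom that gains a bond. At each transition state the reacting atoms form a ring of six atoms, a boat.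

What would that group do? The forecaster pictured C6 picking up partial negative character as the new bond forms. It reasoned that the ethoxycarbonyl group should delocalize that charge into its carbonyl. It thought the dioxolanyl group would have no pi system for the same job. It concluded that the ethoxycarbonyl member would have the lower barrier, and it guessed a size for the gap.

The level is ωB97M-V/def2-TZVP//B3LYP-D3(BJ)/def2-SVP in the gas phase and the energies are given in electronic energy, unless something else is named; a barrier is counted from the reactant at its lowest located minimum. On the direction of the effect, the blind forecast that the ethoxycarbonyl member would have the lower barrier does not hold: the barrier in electronic energy above the reactant at its lowest located minimum at ωB97M-V/def2-TZVP//B3LYP-D3(BJ)/def2-SVP in the gas phase for the ethoxycarbonyl member, 28.9 kcal/mol, is higher than that for the 1,3-dioxolan-2-yl member, 26.5 kcal/mol. The blind forecast of 3.0 kcal/mol for the gap by which the ethoxycarbonyl member would lie below the other, both barriers taken in electronic energy above the reactant at its lowest located minimum at ωB97M-V/def2-TZVP//B3LYP-D3(BJ)/def2-SVP in the gas phase, came out 5.4 kcal/mol too large. Side by side, the barrier in electronic energy above the reactant at its lowest located minimum at ωB97M-V/def2-TZVP//B3LYP-D3(BJ)/def2-SVP in the gas phase of the ethoxycarbonyl member lies 2.4 kcal/mol above that of the 1,3-dioxolan-2-yl member.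

I commit to that and open the two transition states. By bond order is meant the Wiberg bond order in the IAO basis, by charge the IAO charge, at B3LYP-D3(BJ)/def2-SVP. The group stands on C6. The next bond to ask about is C1-C6, then O8-C4. One saddle point shows C1-C6 at 2.55 Å and O8-C4 at 1.90 Å at the transition state of the 1,3-dioxolan-2-yl member. The other shows C1-C6 at 2.55 Å and O8-C4 at 1.87 Å at the transition state of the ethoxycarbonyl member.

How far has each bond come? O8-C4 is further along than C1-C6 at the transition state of the 1,3-dioxolan-2-yl member, and at the transition state of the ethoxycarbonyl member, O8-C4 is further along than C1-C6. The transition state is early in both members.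

Now the atom that carries the group. For C6, the charge on C6 at the transition state of the 1,3-dioxolan-2-yl member, -0.09 e, is more positive than that at the transition state of the ethoxycarbonyl member, -0.13 e. The two members are about the same in the C1-C6 distance, the charge on C1, the charge on O8 and the charge on C4, all at the transition state.

Where does the step end? C5 and O8 end as a carbonyl, and C3 and C4 as a terminal alkene. The reaction energy in electronic energy between the separate, relaxed molecules of the two sides at ωB97M-V/def2-TZVP//B3LYP-D3(BJ)/def2-SVP in the gas phase for the 1,3-dioxolan-2-yl member, -37.7 kcal/mol, is lower than that for the ethoxycarbonyl member, -34.7 kcal/mol.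

One more look. The barrier in electronic energy above the reactant at its lowest located minimum at B3LYP-D3(BJ)/def2-SVP in the gas phase for the 1,3-dioxolan-2-yl member, 19.8 kcal/mol, is lower than that for the ethoxycarbonyl member, 22.8 kcal/mol.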